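Which groups sit on the reacting atoms of `[H]/[O+:2]=[C-:1]/[CH2:6][CH:9]1CC2(C)CC2N1>>CC12CC1N[CH:9]([C:1]([OH:2])=[CH2:6])C2`? On the left side, C1 is a formally negative carbon with a double bond to a formally positive O2, and O2 carries a hydrogen. C1 has two neighbours, O2 and C6, and no hydrogen. C6 is a methylene carbon between C1 and C9, and C9 is a ring carbon bonded to nitrogen. The class of this step gathers steps that start from one molecule, drawn from a public data set and recomputed alike, in each of which, as here, a carbon-carbon bond forms, a carbon-carbon bond breaks, a carbon-carbon single bond becomes a double bond and a carbon-oxygen double bond becomes a single bond. The sorting looks at the changing bonds and at which of them share an atom, at nothing beyond in the molecule; the members hold up to 10 non-hydrogen atoms.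

What is the ring that carries C9? It is a five-membered ring of C9, a ring methylene, a quaternary carbon, a methine carbon and a nitrogen that bears a hydrogen. The quaternary carbon carries a methyl group and is bonded directly to the methine carbon. A further methylene bridges these two, and the three carbons make a cyclopropane fused to the five-membered ring. C9 itself bears one hydrogen besides the ring nitrogen, the ring methylene and C6.

Which bonds change? The new bond C9-C1 forms and C9-C6 breaks, so the ring carbon C9 passes from C6 to C1. C1-O2 drops to a single bond and C1-C6 rises to a double bond. At the saddle point C9, C1 and C6 form a three-membered ring, and O2 lies outside it.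

What is new in the product? It is an enol: C1 now bears a hydroxyl group, the ring carbon C9 and a double bond to C6, which has become a terminal methylene, and the formal charges are gone.

Barriers from the minimum at the reactant end of the path, in electronic energy, in the gas phase, on geometries optimised at B3LYP-D3(BJ)/def2-SVP.

30.4 kcal/mol at B3LYP-D3(BJ)/def2-SVP, 35.8 kcal/mol at ωB97M-V/def2-TZVP: this step's barrier moves by +5.4 kcal/mol between the two. Among the 62 steps of its class computed alike the median move is +2.4 kcal/mol; between +0.4 kcal/mol and +3.7 kcal/mol lie eight of ten: this step lies over the upper end of that span.

For a next step computed alike expect the barrier at ωB97M-V/def2-TZVP within 2.0 kcal/mol of its barrier at B3LYP-D3(BJ)/def2-SVP plus the class's median: it held in eight of ten or more of these steps. Taken as it is, this step's barrier at B3LYP-D3(BJ)/def2-SVP misses the one at ωB97M-V/def2-TZVP by 5.4 kcal/mol; with the median added it reads 32.8 kcal/mol and misses by 3.0 kcal/mol: outside the allowance. This step is itself among the 62 steps counted.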